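`C[B:9](C)[O:4][C:8](C#N)=[CH2:2].[CH2:5]=[O:1]`

Take the ring of six atoms in which the bonds change, C2, C8, O4, B9, O1 and C5, and find them in the drawing: `C[B:9](C)[O:4][C:8](C#N)=[CH2:2].[CH2:5]=[O:1]>>C[B:9](C)[O:1][CH2:5][CH2:2][C:8](C#N)=[O:4]`. The step drawn here, read from left to right, is an aldol addition of a boron enolate to an aldehyde over a ring of six in which boron passes from the enolate's oxygen to the aldehyde's. What do you have on the left? One molecule is the enolate: C2 is a methylene end, double-bonded to C8, and O4 links C8 to B9. The cyano group sits on C8, and two methyl groups sit on B9. The other molecule is formaldehyde, with C5 as its carbon and O1 as its oxygen, joined by a double bond. And on the right? You have a single open-chain molecule, an acyl cyanide. Its chain runs from B9 through O1, C5 and C2 to C8, and O4 is the carbonyl oxygen at its end. Which bonds are new on that side? C2-C5 forms, joining the methylene end of the enolate to the carbon of formaldehyde, and B9-O1 forms, giving boron the oxygen of formaldehyde. Which bond is gone? O4-B9 breaks. What becomes of the double bonds? C2-C8 drops to a single bond, O1-C5 drops to a single bond, and C8-O4 rises to a double bond. In this class two molecules become one; both reaction energies are taken between the separate, relaxed molecules of the two sides, the reactant side's energy being taken off the product side's; a single level serves throughout, B3LYP-D3(BJ)/def2-SVP in the gas phase, for geometries and harmonic frequencies too; for the free energies every species is an ideal gas at 1 atm and 298.15 K; the entropy term is minus the temperature times the change of entropy, product side less reactant side, a plus sign for entropy lost. For this step the calculation gives a reaction energy of -31.4 kcal/mol in electronic energy and of -16.2 kcal/mol in free energy: its correction is +15.2 kcal/mol. By itself the entropy term is +11.7 kcal/mol: of two molecules' translation and rotation only one molecule's is left in the product; what is left of the correction, +3.5 kcal/mol, is zero-point energy and thermal enthalpy. For the 30,148 computed steps of whatever class in which two molecules become one, the largest with 28 non-hydrogen atoms, +18.1 kcal/mol is the median correction, and from +16.0 kcal/mol to +19.8 kcal/mol lie four in five; without a class to go by, the rule by the count of molecules gives the estimate: the electronic reaction energy plus 18.1 kcal/mol, with a margin of 2.1 kcal/mol. That margin comes from the classes counted, most of them cycloadditions, and does not hold for every class: many steps that join two molecules add only about 15 kcal/mol. The 70 steps counted for this class have their median correction at +16.3 kcal/mol, and four in five of the corrections lie between +15.0 kcal/mol and +16.9 kcal/mol; this step lies inside that range. With the class known, add 16.3 kcal/mol to a further step's electronic reaction energy to get the one in free energy, with a margin of 1.3 kcal/mol, that range's farthest reach from its median, which covers at least four in five of the counted steps; a margin here is on the correction alone, not on the reaction energy's own accuracy. This step by the count of molecules: -13.3 kcal/mol, against -16.2 kcal/mol from the calculation, a gap of 2.9 kcal/mol, outside the count's margin of 2.1 kcal/mol. The class's rule on this step: -31.4 kcal/mol plus 16.3 kcal/mol gives -15.1 kcal/mol, which lies 1.1 kcal/mol from the computed -16.2 kcal/mol, inside the class's margin of 1.3 kcal/mol; of the two the class's rule lands nearer.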